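The starting material, `C=[C:1]=[C:7](N)/[N:3]=[CH:4]\C`, carries an amino group on C7, a methyl group and one hydrogen on C4, and a methylene end on C1. C7 is double-bonded to C1 and singly bonded to N3, and N3 is double-bonded to C4. Set that beside the product as drawn, `C=[C:1]1[N:3]2[C@@:7]1(N)[C@H:4]2C`. Two bonds form, C7-C4 and N3-C1. C7-C1 drops to a single bond, and C4-N3 drops to a single bond. The product holds two three-membered rings that share the C7-N3 bond, with the amino group still on C7, the methyl group still on C4 and the methylene end still on C1.

Anyone planning to make that ring system from an open chain has two plain questions. How high is the barrier? And how far does that number differ from one level of theory to another?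

The saddle point and the minima on both sides were optimised at B3LYP-D3(BJ)/def2-SVP, and every other level here is a single point on those geometries. Barriers are counted from the minimum at the reactant end of the path; unless something else is named they are given in electronic energy, in the gas phase, at B3LYP-D3(BJ)/def2-SVP. The climb to the saddle point comes to a 66.0 kcal/mol barrier in electronic energy above the minimum at the reactant end of the path at B3LYP-D3(BJ)/def2-SVP in the gas phase. For the whole step the calculation has a reaction energy of 17.8 kcal/mol in electronic energy between the minima at the two ends of the path at B3LYP-D3(BJ)/def2-SVP in the gas phase.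

Now the other levels, one at a time. What does B3LYP/def2-SVP give? On those geometries the climb comes out at a 65.8 kcal/mol barrier in electronic energy above the minimum at the reactant end of the path at B3LYP/def2-SVP//B3LYP-D3(BJ)/def2-SVP in the gas phase, and the step stands at a reaction energy of 17.2 kcal/mol in electronic energy between the minima at the two ends of the path at B3LYP/def2-SVP//B3LYP-D3(BJ)/def2-SVP in the gas phase. In electronic energy in the gas phase, the change from B3LYP-D3(BJ)/def2-SVP to B3LYP/def2-SVP//B3LYP-D3(BJ)/def2-SVP moves the barrier, counted from the minimum at the reactant end of the path, by 0.2 kcal/mol, which counts as about the same.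

The next two levels carry other names and a different basis set. What does M06-2X/def2-TZVP give? On the same geometries the climb stands at a 63.2 kcal/mol barrier in electronic energy above the minimum at the reactant end of the path at M06-2X/def2-TZVP//B3LYP-D3(BJ)/def2-SVP in the gas phase, and the step comes to a reaction energy of 13.5 kcal/mol in electronic energy between the minima at the two ends of the path at M06-2X/def2-TZVP//B3LYP-D3(BJ)/def2-SVP in the gas phase. In electronic energy in the gas phase, the change from B3LYP-D3(BJ)/def2-SVP to M06-2X/def2-TZVP//B3LYP-D3(BJ)/def2-SVP lowers the barrier, counted from the minimum at the reactant end of the path, by 2.8 kcal/mol.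

What does ωB97M-V/def2-TZVP give for the same structures? The climb comes out as a 63.5 kcal/mol barrier in electronic energy above the minimum at the reactant end of the path at ωB97M-V/def2-TZVP//B3LYP-D3(BJ)/def2-SVP in the gas phase, and the step as a reaction energy of 13.8 kcal/mol in electronic energy between the minima at the two ends of the path at ωB97M-V/def2-TZVP//B3LYP-D3(BJ)/def2-SVP in the gas phase. In electronic energy in the gas phase, the change from B3LYP-D3(BJ)/def2-SVP to ωB97M-V/def2-TZVP//B3LYP-D3(BJ)/def2-SVP lowers the barrier, counted from the minimum at the reactant end of the path, by 2.5 kcal/mol.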